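Right. I begin at the reactant end, where every bond stands as drawn. The reaction is `[CH:2]#[N+:8][CH2-:9].C/[CH:3]=[CH:6]\C>>C[C@@H:3]1[CH:2]=[N:8][CH2:9][C@@H:6]1C`. As drawn, from left to right, this step is a 1,3-dipolar cycloaddition of a nitrile ylide to an alkene. I read the left partner, `[CH:2]#[N+:8][CH2-:9]`, atom by atom. C2 is a terminal carbon with one hydrogen, triply bonded to N8. N8 carries the formal plus charge and is singly bonded to C9. C9 is a methylene end with the formal minus charge. Now the right partner, `C/[CH:3]=[CH:6]\C`. C3 and C6 share the double bond, and each carries one methyl group. C2-C3 forms. C9-C6 forms. C3-C6 drops to a single bond. The product, `C[C@@H:3]1[CH:2]=[N:8][CH2:9][C@@H:6]1C`, holds a ring of five atoms. The ring runs C2, C3, C6, C9, N8 and back to C2. In it, C2 and N8 share a double bond.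

Some things stay open for me: where the transition state lies, how high it stands, and whether the two new bonds change together. I commit to this map of the atoms and turn to the path.

Two conventions come next. Unless something else is named, barriers are counted from the complex of the two partners and given in electronic energy, in the gas phase, at B3LYP-D3(BJ)/def2-SVP. The charges are IAO charges and the bond orders are of Wiberg's kind, in the IAO basis.

I look at C2-C3 and C9-C6: once 25% of the stretch of the path in which the bonds change lies behind, the electronic energy at B3LYP-D3(BJ)/def2-SVP in the gas phase has come to 10.9 kcal/mol above the complex of the two partners; C2-C3 measures 2.50 Å (bond order 0.17), C9-C6 measures 2.54 Å (0.17).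

Where does the transition state lie? 33% of the stretch of the path in which the bonds change lies before the transition state. How high does it stand? The calculation gives a barrier of 11.6 kcal/mol above the complex of the two partners, in electronic energy at B3LYP-D3(BJ)/def2-SVP in the gas phase. Beside it stands a barrier of 13.6 kcal/mol above the complex of the two partners, in electronic energy at ωB97M-V/def2-TZVP//B3LYP-D3(BJ)/def2-SVP in the gas phase.

How far have the two forming bonds come at that transition state? The two forming bonds have made 25% of their change in bond order at the transition state, on average: by that measure (under 40% early, over 60% late) it is early; where it lies on the way, in per cent of the stretch, is another measure. And which of the two has come further? C9-C6 and C2-C3 are about equally far along at the transition state. Do C2-C3 and C9-C6 change together, or one after the other? Along the path C9-C6 and C2-C3 change together. At what point of the stretch is each bond half changed? C2-C3 is half changed at 51% of the stretch of the path in which the bonds change, and C9-C6 is half changed at 50% of that stretch.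

I return to C2-C3 and C9-C6: once 97% of the stretch of the path in which the bonds change lies behind, the electronic energy at B3LYP-D3(BJ)/def2-SVP in the gas phase has come to 50.4 kcal/mol below the complex of the two partners; C2-C3 measures 1.70 Å (bond order 0.92), C9-C6 measures 1.74 Å (0.92).

In the calculation, from the point at 97% of that stretch the energy has 14.0 kcal/mol yet to fall to the minimum at the product end of the path. The step has a -64.4 kcal/mol reaction energy between the minima at the two ends of the path, in electronic energy at B3LYP-D3(BJ)/def2-SVP in the gas phase. This step's reaction energy is better taken from ωB97M-V/def2-TZVP, which on the same geometries gives -71.6 kcal/mol.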